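`COC(=O)O[C:3]1=[CH:7][C@@H:4](c2ccccc2)[S:5](=O)(=O)[CH2:6]1`

What happens to the loss of sulfur dioxide from this ring when the group on C3 is swapped?

Start with the two structures as drawn: `COC(=O)O[C:3]1=[CH:7][C@@H:4](c2ccccc2)[S:5](=O)(=O)[CH2:6]1` is the methoxycarbonyloxy member and `O=C([C:3]1=[CH:7][C@H:4](c2ccccc2)[S:5](=O)(=O)[CH2:6]1)C(F)(F)F` is the trifluoroacetyl member. Each has a five-membered ring made of C3, C7, C4, S5 and C6. A phenyl group sits on C4, two oxygens sit on S5, and the group that varies sits on C3.

Now read the reaction, here for the methoxycarbonyloxy member: `COC(=O)O[C:3]1=[CH:7][C@@H:4](c2ccccc2)[S:5](=O)(=O)[CH2:6]1>>COC(=O)O[C:3](/[CH:7]=[CH:4]\c1ccccc1)=[CH2:6].O=[S:5]=O`. The trifluoroacetyl member has the same bond changes. C4-S5 breaks and C6-S5 breaks, and sulfur leaves with its two oxygens as `O=S=O`. C4-C7 rises to a double bond, C3-C6 rises to a double bond, and C7-C3 drops to a single bond. No bond to C3 forms or breaks, yet both of its ring bonds change order. The varied group therefore stands on a reacting atom. C6 is a direct neighbour of C3, while C7 lies between C3 and C4.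

That leaves three questions. How high is the barrier in each member? What does the swap do at C6, next door, and at C4, one atom away? Where does each reaction end?

Take the barrier. The level is ωB97M-V/def2-TZVP//B3LYP-D3(BJ)/def2-SVP in the gas phase and the energies are given in electronic energy, unless something else is named; a barrier is counted from the reactant at its lowest located minimum. Going through the swap, going from the trifluoroacetyl member to the methoxycarbonyloxy member lowers the barrier in electronic energy above the reactant at its lowest located minimum at ωB97M-V/def2-TZVP//B3LYP-D3(BJ)/def2-SVP in the gas phase by 1.4 kcal/mol, from 35.4 kcal/mol to 34.0 kcal/mol.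

Next come the transition states. The bond orders are of Wiberg's kind, in the IAO basis and the charges are IAO charges, at B3LYP-D3(BJ)/def2-SVP. The neighbouring carbon comes up for inspection, and the charge on C6 at the transition state of the methoxycarbonyloxy member, -0.37 e, is more negative than that at the transition state of the trifluoroacetyl member, -0.33 e.

What about the two sulfur bonds and the atoms at their ends? Setting the members side by side, the two members are about the same in the share of its change in bond order that C4-S5 has made, the share of its change in bond order that C6-S5 has made, the charge on C4 and the charge on S5, all at the transition state. Within the trifluoroacetyl member, at the transition state of the trifluoroacetyl member, C4-S5 is further along than C6-S5. Along the path, the transition state is central in both members.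

Where does the step end, once the diene and the sulfur dioxide have parted? For the two sides of each reaction, the reaction energy in electronic energy between the separate, relaxed molecules of the two sides at ωB97M-V/def2-TZVP//B3LYP-D3(BJ)/def2-SVP in the gas phase for the methoxycarbonyloxy member, 16.8 kcal/mol, is lower than that for the trifluoroacetyl member, 19.0 kcal/mol.

Finally, here are the two members side by side with the energies of the geometry optimisation: the barrier in electronic energy above the reactant at its lowest located minimum at B3LYP-D3(BJ)/def2-SVP in the gas phase for the trifluoroacetyl member, 19.9 kcal/mol, is higher than that for the methoxycarbonyloxy member, 18.8 kcal/mol.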